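In `CCC(=O)[C:3]1=[CH:9][CH:8]=[CH:7][C@@H:5]1[SiH3:2]>>CCC(=O)[C:3]1=[CH:5][C@@H:7]([SiH3:2])[CH:8]=[CH:9]1`, the bond to be made is Si2-C7 and the bond to be broken is Si2-C5. The step drawn here, read from left to right, is a [1,5]-sigmatropic shift of a silyl group around a cyclopentadiene ring.

The reactant is built on a five-membered carbon ring of C3, C9, C8, C7 and C5. Its two ring double bonds are C3-C9 and C7-C8, and C8-C9 is the single bond joining them. C5 is the one saturated ring carbon: it carries the silyl group through Si2, one hydrogen, and its ring bonds to C3 and C7, and it is a stereocentre as drawn. C7, C8 and C9 each bear one hydrogen. C3 bears the side chain, a ketone whose carbonyl carbon also carries an ethyl group. That side chain is drawn the same on both sides of the arrow, and so are the three hydrogens on Si2.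

C7 is the ring neighbour of C5, so silicon ends up one ring atom along from where it started. All five ring atoms stay in the ring, and the double bonds change places. C5-C3 rises to a double bond. C8-C9 rises to a double bond. C7-C8 drops to a single bond. C9-C3 drops to a single bond.

The product has a new pair of ring double bonds, and C7 is now the saturated ring carbon and the stereocentre, bearing Si2 and one hydrogen. C5 now bears one hydrogen and a double bond to the ketone-bearing C3.

Electronic energies in the gas phase, barriers from the reactant at its lowest located minimum; both levels on geometries from B3LYP-D3(BJ)/def2-SVP. Between B3LYP-D3(BJ)/def2-SVP and B3LYP-D3(BJ)/def2-TZVP this step's barrier moves by -1.0 kcal/mol: from 16.3 kcal/mol to 15.3 kcal/mol. Eight of ten of the 212 steps of its class computed alike show a move between -0.5 kcal/mol and +0.3 kcal/mol, with a median of -0.1 kcal/mol: this step lies under the lower end of that span. A small median move, -0.1 kcal/mol: on a next step of this class computed alike allow for 0.4 kcal/mol around the barrier at B3LYP-D3(BJ)/def2-SVP with the median added: so near the sum came to the barrier at B3LYP-D3(BJ)/def2-TZVP in eight of ten or more of these steps. For this step the sum did not come within the allowance: 16.2 kcal/mol, 0.9 kcal/mol from its barrier at B3LYP-D3(BJ)/def2-TZVP.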